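Take the step as drawn: `CCC(=O)[N-:4][N+:7](C)=[CH2:5].C[Se][CH:9]=[CH2:1]>>CCC(=O)[N:4]1[N:7](C)[CH2:5][CH2:1][C@H:9]1[Se]C`. On the left, N4 carries a propanoyl group and a formal negative charge. Its neighbour N7 carries a methyl group, a formal positive charge and a double bond to the methylene end C5. In the alkene, C9 carries the methylseleno group and C1 is the bare methylene end. As drawn, from left to right, this step is a 1,3-dipolar cycloaddition of an azomethine imine to an alkene. C5-C1 and N4-C9 are the new bonds, and the drawn product has a five-membered ring of N4, N7, C5, C1 and C9. C5-N7 drops to a single bond, and C1-C9 drops to a single bond.

The saddle point between these two sides has the exo shape. It and the minima on both sides were optimised at B3LYP-D3(BJ)/def2-SVP, and each other level named here is a single point on those geometries. A sceptic quotes no barrier before asking what it rests on. How high is the barrier at each level? What is the reaction energy at each? How far does each other level stand from the level of the geometry?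

Here the level is B3LYP-D3(BJ)/def2-SVP in the gas phase, energies are told in electronic energy and a barrier is measured from the separated molecules, save where something else is named.

What does the geometry's own level give? The calculation arrives at a barrier of 6.6 kcal/mol in electronic energy above the separated molecules at B3LYP-D3(BJ)/def2-SVP in the gas phase. Now exchange the basis set on those same geometries: the result is a barrier of 6.3 kcal/mol in electronic energy above the separated molecules at B3LYP-D3(BJ)/6-31G(d)//B3LYP-D3(BJ)/def2-SVP in the gas phase. Keep that basis set and change the density functional, and the answer is a barrier of 10.7 kcal/mol in electronic energy above the separated molecules at M06-2X/6-31G(d)//B3LYP-D3(BJ)/def2-SVP in the gas phase. Return to the basis set of the optimisation with a third density functional, still on those geometries, and the result is a barrier of 6.0 kcal/mol in electronic energy above the separated molecules at PBE0-D3(BJ)/def2-SVP//B3LYP-D3(BJ)/def2-SVP in the gas phase.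

Now the reaction energies, level by level in that order. The geometry's own level has a reaction energy of -49.7 kcal/mol in electronic energy between the separate, relaxed molecules of the two sides at B3LYP-D3(BJ)/def2-SVP in the gas phase. The next level has a reaction energy of -50.3 kcal/mol in electronic energy between the separate, relaxed molecules of the two sides at B3LYP-D3(BJ)/6-31G(d)//B3LYP-D3(BJ)/def2-SVP in the gas phase. The one after it comes to a reaction energy of -55.5 kcal/mol in electronic energy between the separate, relaxed molecules of the two sides at M06-2X/6-31G(d)//B3LYP-D3(BJ)/def2-SVP in the gas phase. The remaining level comes to a reaction energy of -58.3 kcal/mol in electronic energy between the separate, relaxed molecules of the two sides at PBE0-D3(BJ)/def2-SVP//B3LYP-D3(BJ)/def2-SVP in the gas phase.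

What separates each other level from the geometry's own level, barrier by barrier? For the exchange of basis set, going from B3LYP-D3(BJ)/def2-SVP to B3LYP-D3(BJ)/6-31G(d)//B3LYP-D3(BJ)/def2-SVP, in electronic energy in the gas phase, moves the barrier, counted from the separated molecules, by 0.3 kcal/mol: the two values count as about the same. For the second density functional, going from B3LYP-D3(BJ)/def2-SVP to M06-2X/6-31G(d)//B3LYP-D3(BJ)/def2-SVP, in electronic energy in the gas phase, raises the barrier, counted from the separated molecules, by 4.1 kcal/mol. For the third, going from B3LYP-D3(BJ)/def2-SVP to PBE0-D3(BJ)/def2-SVP//B3LYP-D3(BJ)/def2-SVP, in electronic energy in the gas phase, moves the barrier, counted from the separated molecules, by 0.6 kcal/mol: the two values count as about the same. Outside that comparison, ωB97M-V/def2-TZVP, which benchmarks usually find more accurate, gives this step a barrier of 12.9 kcal/mol and a reaction energy of -50.6 kcal/mol on the same geometries.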